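The bonds to make and to break can all be read from the drawing: `CC(C)[C:1](C)=[C:6]=O.CCC[CH:7]=[O:9]>>CCC[C@H:7]1[C@@:1](C)(C(C)C)[C:6](=O)[O:9]1`. The step drawn here, read from left to right, is a [2+2] cycloaddition of a ketene with a carbonyl compound to a beta-lactone. Two bonds form, C1-C7 and C6-O9. C1-C6 drops to a single bond, and C7-O9 drops to a single bond. No atom leaves either molecule. The left side holds two molecules. One is the ketene `C[C:1](=[C:6]=O)C(C)C`, in which C6 is the middle carbon of the chain, double-bonded to C1 on one side and to an oxygen on the other. C1 bears a methyl group and an isopropyl group. The other is butanal, `CCC[CH:7]=[O:9]`, in which C7 is the aldehyde carbon, double-bonded to O9 and bearing one hydrogen and a propyl chain. The right side holds one molecule, the beta-lactone `CCC[C@@H:7]1[O:9][C:6](=O)[C@:1]1(C)C(C)C`, with all the atoms of both starting molecules in it. Its four-membered ring is made of C1, C6, O9 and C7, and C6 is its carbonyl carbon. C1 now carries four carbon substituents. C1 and C7 are both drawn as stereocentres, each with a defined configuration. Electronic energies in the gas phase are used throughout; one set of geometries, optimised at B3LYP-D3(BJ)/def2-SVP, serves both levels; a reaction energy is the difference between the separate, relaxed molecules of the two sides. This step's reaction energy reads -33.3 kcal/mol at B3LYP-D3(BJ)/def2-SVP and -26.9 kcal/mol at B3LYP-D3(BJ)/def2-TZVP, a shift of +6.4 kcal/mol. For this class (383 counted steps), the median shift is +6.3 kcal/mol and eight of ten fall between +5.4 kcal/mol and +7.4 kcal/mol; this step, one of those counted, lies inside that span. On a further step of the class, its reaction energy at B3LYP-D3(BJ)/def2-SVP plus 6.3 kcal/mol stands for the one at B3LYP-D3(BJ)/def2-TZVP, allowing 1.1 kcal/mol (how far that span reaches from its median); what the margin covers is the shift's spread among the counted steps, not the error of either level. Worked on this step, -33.3 kcal/mol plus 6.3 kcal/mol makes -27.0 kcal/mol, where B3LYP-D3(BJ)/def2-TZVP gives -26.9 kcal/mol, a gap of 0.1 kcal/mol, inside the margin. This step's reaction energy is better taken from ωB97M-V/def2-TZVP, which on the same geometries gives -34.8 kcal/mol.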